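To the forecaster, the two structures `C=CN` and `CNC=O` suggested an addition in which every bonding change would take place in one event. The forecaster pictured a ring of four reacting atoms and expected such an arrangement to be costly. The forecaster reasoned that the amino group would push electron density toward the terminal alkene carbon, and it reasoned that the carbonyl group would make the formyl carbon a willing partner for that carbon. It thought that the new carbon-carbon bond could therefore begin to develop before the hydrogen moved, and that the hydrogen would then shift with hydride character to a carbon made ready for it. The forecaster argued that this polarisation should keep the cost below that of an unsubstituted case. Against this, the forecaster judged that the methylamino group would blunt the formyl carbon and that the formyl bond to hydrogen would be hard to break. On the position of the transition state, the forecaster expected the product to be the stabler side, and it reasoned that this should pull the saddle point away from the product. It thought that the demands of the four-membered arrangement would keep the saddle point from being early, so it guessed a central one. The carbon-carbon contact was expected to be developed but clearly stretched, and the hydrogen was expected to sit between its two carbons.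

What the drawn structures themselves show is quickly stated. In the labelled reaction `N[CH:9]=[CH2:5].CN[CH:3]=O>>CN[C:3](=O)[CH2:5][CH2:9]N`, the bond C5-C3 forms, the bond C9-H3 forms, and C3-H3 breaks. C9 bears the amino group, C5 is the methylene end of the alkene, and C3 is the carbonyl carbon of the amide. C5-C9, drawn double in the reactant, drops to a single bond in the product `CN[C:3](=O)[CH2:5][CH2:9]N`. The four atoms C3, C5, C9 and H3 make up the ring of the transition state.

The RGD1 data set gives the saddle point and the energies: electronic energies at B3LYP-D3/TZVP in the gas phase, each side as the set optimised it, each molecule on its own. Ours, on the set's geometries, are the bond orders (Wiberg, IAO basis) and the IAO charges, at B3LYP-D3(BJ)/def2-SVP. The set assigned the saddle point to this reaction with a trained classifier, and it reports no path followed from it at a DFT level.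

For the geometry of the saddle point the calculation gives 2.01 Å for C9-H3 and 1.58 Å for C5-C3 and 1.24 Å for C3-H3 at the transition state. The bond orders describe the same picture: the calculation gives C5-C3 with a bond order of 0.86, and C9-H3 with a bond order of 0.14. Beside these stand C3-H3 with a bond order of 0.69 and C5-C9 with a bond order of 1.06. Expressed as shares of each bond's change, C5-C3 has made 89% of its change in bond order, and C9-H3 has made 15% of its change in bond order. For the breaking bond, C3-H3 has made 23% of its change in bond order. On the carbon-carbon bond against the breaking bond: at the transition state, C3-H3 is less advanced than C5-C3. As an overall figure, on average the three forming and breaking bonds stand at 42% of their change in bond order at the transition state. The charges on the two carbons that join come out as -0.31 e on C5 and 0.30 e on C3; the hydrogen and its receiving carbon carry -0.05 e on H3 and 0.11 e on C9.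

The energies come next. The calculation gives a barrier of 60.6 kcal/mol above the separate reactants. For the whole step it gives a reaction energy of -23.4 kcal/mol. The way back has a reverse barrier above the product that comes to 84.1 kcal/mol.

The verdicts can now be taken item by item. On the position of the saddle point: the blind forecast that the transition state would be central holds: the transition state is central. On the carbon-carbon distance: the blind forecast of 2.15 Å for C5-C3 at the transition state is 0.57 Å longer than the calculated value. On the distance from the hydrogen to C9: the forecast of 1.55 Å for C9-H3 is 0.46 Å shorter than the calculated value. On the energy: the blind forecast of 48.0 kcal/mol for the barrier lies 12.6 kcal/mol under the calculated value.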